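`N#C[C:8]1=[C:6](C(F)(F)F)[C@H:1]2O[C@@H:7]1[CH:4]=[CH:3]2`

The cyano group stands on C8 and the trifluoromethyl group on C6, the two carbons of one ring double bond on the left of `N#C[C:8]1=[C:6](C(F)(F)F)[C@H:1]2O[C@@H:7]1[CH:4]=[CH:3]2>>N#C[C:8]#[C:6]C(F)(F)F.o1[cH:1][cH:3][cH:4][cH:7]1`. As drawn, from left to right, this step is a retro-Diels-Alder loss of an alkyne from a 7-oxanorbornadiene to a furan.

The left side is one molecule, a bicycle of six ring carbons and one oxygen. That oxygen links C1 and C7, and each of these two carbons also carries one hydrogen. C1 is bonded to C6 and C3, and C7 is bonded to C8 and C4. A second ring double bond joins C3 and C4, with one hydrogen on each of its carbons. The right side is two separate molecules. One is the alkyne, an open chain of four carbons that ends in the nitrogen of the cyano group at one end and in the three fluorines at the other. The other is furan, a five-membered ring of four carbons and one oxygen. In it, C1 and C7 flank the oxygen, and C3 and C4 are the two carbons away from it. Two bonds break, C1-C6 and C7-C8, and no two atoms that stand apart on the left are joined on the right. C8-C6 rises to a triple bond, C1-C3 and C4-C7 each rise to a double bond, and C3-C4 drops to a single bond.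

The geometries come from B3LYP-D3(BJ)/def2-SVP and stay the same at both levels; each reaction energy is taken between the separate, relaxed molecules of the two sides; the energies are electronic, in the gas phase. This step's reaction energy reads 12.4 kcal/mol at B3LYP/def2-SVP and 20.2 kcal/mol at B3LYP-D3(BJ)/def2-SVP: the reaction energy shifts by +7.8 kcal/mol. For this class (242 counted steps), the median shift is +7.0 kcal/mol, with eight of ten between +5.5 kcal/mol and +10.2 kcal/mol; among those counted, this step lies inside that span. For a further step in this class, add 7.0 kcal/mol to its reaction energy at B3LYP/def2-SVP to estimate the one at B3LYP-D3(BJ)/def2-SVP; the margin is 3.2 kcal/mol (how far the span above reaches from its median); such a margin covers the move from one level to the other and says nothing of the error left at the second. Worked on this step, 12.4 kcal/mol plus 7.0 kcal/mol makes 19.4 kcal/mol; the value computed at B3LYP-D3(BJ)/def2-SVP is 20.2 kcal/mol, 0.8 kcal/mol away, inside the margin.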